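`N#CC[N+:3]([B-:4](Cl)(Cl)[CH2:1][CH:5]=[CH2:7])=[CH2:9]`

You have two bonds to deal with here, C7-C9 to be made and C1-B4 to be broken, and this is the reaction as drawn: `N#CC[N+:3]([B-:4](Cl)(Cl)[CH2:1][CH:5]=[CH2:7])=[CH2:9]>>N#CC[N:3]([B:4](Cl)Cl)[CH2:9][CH2:7][CH:5]=[CH2:1]`. As drawn, from left to right, this step is a transfer of the allyl group from boron to the imine carbon within the adduct of an allylborane with an imine, over a ring of six, giving an aminoborane. What do you see in the reactant? B4 carries two chlorines, N3 and the allyl group, which it holds through C1, and B4 bears the formal negative charge. N3 bears the formal positive charge; it carries the cyanomethyl group and is double-bonded to C9, a methylene end. The allyl chain runs from C1 through C5 to C7, with its double bond between C5 and C7. Which bonds change beside the two you began with? C7-C5 drops to a single bond, C5-C1 rises to a double bond, and N3-C9 drops to a single bond. At the saddle point the reacting atoms form a ring of six, a chair. What is new in the product? The new bond ties C9 to the chain, which ends in a methylene group at C1; B4 bears two chlorines and N3, and neither of these two atoms carries a formal charge. Counted from the reactant at its lowest located minimum: electronic energies, gas phase, geometries from B3LYP-D3(BJ)/def2-SVP throughout. 6.3 kcal/mol at M06-2X/def2-TZVP, 6.9 kcal/mol at ωB97M-V/def2-TZVP: this step's barrier moves by +0.6 kcal/mol between the two. In its class the 192 steps computed alike have a median move of +0.9 kcal/mol; eight of ten moves range from +0.5 kcal/mol to +1.2 kcal/mol: this step lies inside that span. The barrier at ωB97M-V/def2-TZVP of a next step computed alike is estimated by its barrier at M06-2X/def2-TZVP with the class's median added, give or take 0.4 kcal/mol: among the steps counted the allowance covered eight of ten or more. On this step itself the barrier at M06-2X/def2-TZVP lies 0.6 kcal/mol from the one at ωB97M-V/def2-TZVP; the median added brings it to 7.2 kcal/mol, 0.3 kcal/mol away: within the allowance. This step is itself among the 192 steps counted.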